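Start with the starting material, `Fc1c(F)c(F)c([C@H:5]2[CH2:4][CH:1]=[N:8]2)c(F)c1F`, a four-membered ring with one substituent that catches the eye. C5 carries the pentafluorophenyl ring and one hydrogen, and it is the one stereocentre as drawn. Next to it stands C4, a plain methylene carbon. C1 is a ring carbon with one hydrogen, and N8 carries no substituent at all. Walk round the ring and you pass C5, C4, C1 and N8, and then you are back at C5. The one double bond of the ring joins C1 and N8, so the ring contains an imine, and the carbon with the aryl group sits on the nitrogen side of it.

Now look at what comes out, `Fc1c(F)c(F)c(/[CH:5]=[N:8]/[CH:1]=[CH2:4])c(F)c1F`. This is an open chain. The aryl group is still on C5, C5 is double-bonded to N8, N8 is single-bonded to C1, and C1 is double-bonded to C4, which is now the methylene end of the chain. The stereocentre is gone. Nothing enters and nothing leaves, so the product is an isomer of the starting material.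

Go through the bonds one at a time. C4-C5 breaks. The ring opens there, between the methylene carbon and the carbon with the aryl group. C4-C1 rises to a double bond. N8-C5 rises to a double bond. C1-N8 drops to a single bond. No hydrogen moves: C5 keeps its one, C1 its one and C4 its two. As drawn, the aryl ring with its five fluorines comes through unchanged.

How high is the barrier to this ring opening?

Energies are electronic, at B3LYP-D3(BJ)/def2-SVP; the barrier is counted from the minimum at the reactant end of the path; each number in a solvent rests on single points at the gas-phase geometries and is set against the gas phase; 0.5 kcal/mol or less counts as about the same.

The calculation gives this ring opening a barrier of 28.5 kcal/mol in the gas phase.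

In acetonitrile the conductor-like model raises the barrier by 0.4 kcal/mol and SMD raises it by 1.2 kcal/mol: the first counts as about the same as in the gas phase.

In toluene the conductor-like model raises the barrier by 0.2 kcal/mol and SMD raises it by 0.9 kcal/mol: the first counts as about the same as in the gas phase.

In the conductor-like model the barrier comes out about the same in acetonitrile and in toluene: 0.2 kcal/mol apart.

The charges are IAO charges.

The labelled atoms are the three ring carbons C1, C4 and C5 and the ring nitrogen N8, and at them C4-C5 breaks, C4-C1 rises to a double bond, N8-C5 rises to a double bond and C1-N8 drops to a single bond.

The labelled atoms bear about as much charge, whatever its sign, at the transition state as at the reactant end of the path.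

Take 100 steps computed alike whose labelled atoms bear about as much charge, signs aside, at the transition state: acetonitrile in the conductor-like model lowers the barrier in 51 of them, leaves it about the same in 33 and raises it in 16; this step is among the 33 with about the same barrier; in SMD acetonitrile raises this step's barrier.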